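Which groups sit on the reacting atoms? The step as drawn is `C[C:6](=O)[N:1](C)/[CH:9]=[N:7]/Cc1ccccc1>>C[C:6](=O)[N:7](Cc1ccccc1)/[CH:9]=[N:1]/C`. As drawn, from left to right, this step is a 1,3-shift of an acyl group between the two nitrogens of an amidine.

What does the reactant carry at each atom? N1 bears a methyl group and the acetyl group, whose carbonyl carbon is C6, and it is singly bonded to C9. C9 bears one hydrogen and is doubly bonded to N7, which has a benzyl group as its one further substituent.

What sits one atom further out? C6 carries a doubly bonded oxygen and a methyl group of its own, and the methylene carbon on N7 joins a phenyl ring of six carbons.

Which bonds change? C6-N7 forms and C6-N1 breaks: the acetyl group leaves N1 and is bonded to N7 in the product. N1-C9 rises to a double bond, and C9-N7 drops to a single bond.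

What does each nitrogen carry in the product? N7 holds three carbon neighbours: C6, C9 and the methylene carbon of the benzyl group. N1 holds two: C9 and the methyl carbon.

A barrier is counted from the reactant at its lowest located minimum; every structure stays as optimised in the gas phase; a solvent model changes the energy alone; one level serves throughout, B3LYP-D3(BJ)/def2-SVP, and the energies are electronic.

For this step a barrier of 40.0 kcal/mol in the gas phase stands beside one of 39.0 kcal/mol in a conductor-like polarizable continuum model of toluene; the shift with the change of medium is -1.0 kcal/mol.

With 86 steps of this class counted, this change of medium moves the barrier by -1.1 kcal/mol in the median; -2.0 kcal/mol to -0.4 kcal/mol covers eight of ten steps; this step belongs to those counted and lies within that span.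

With a further step of the class in view, its barrier in the gas phase less 1.1 kcal/mol stands for the one in the conductor-like model of toluene, the margin being 0.9 kcal/mol, the span's greatest distance from the median; that margin is on the change of medium alone; the margin of this class is larger than half of its median shift (0.9 kcal/mol against 1.1 kcal/mol): in eight of ten counted steps the barrier shifts the same way, by -2.0 kcal/mol at one end and -0.4 kcal/mol at the other.

On the present step 40.0 kcal/mol less 1.1 kcal/mol comes out at 38.9 kcal/mol, beside 39.0 kcal/mol computed in the conductor-like model of toluene; the gap, 0.1 kcal/mol, lies inside the margin; without the 1.1 kcal/mol of the rule the gap is 1.0 kcal/mol.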